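`[Au+:3]<-1(<-[C:6](c2c([NH2:7])c(ccc2)Cn2cc(ccc2=[O:5])C(F)(F)F)#[C:1]1C)<-[C:4]1N(C(C)C)C=CN1C(C)C`

How high is the barrier when the amino nitrogen N7 bonds to C1 of an alkyne held on gold? The step is drawn here: `[Au+:3]<-1(<-[C:6](c2c([NH2:7])c(ccc2)Cn2cc(ccc2=[O:5])C(F)(F)F)#[C:1]1C)<-[C:4]1N(C(C)C)C=CN1C(C)C>>[Au:3](<-[C:4]1N(C=CN1C(C)C)C(C)C)[C:6]1c2c([NH2+:7][C:1]=1C)c(Cn1cc(C(F)(F)F)ccc1=[O:5])ccc2`. OrbMol v2 (a neural network potential) gave both geometries and energies. On the starting side, Au3 holds the alkyne side-on through C6 and C1, and it also carries the carbene carbon C4. In the starting complex Au3 carries a diisopropyl imidazolylidene carbene. The alkyne bears a methyl group on C1 and a benzene ring on C6. The neighbouring ring carbon carries the amino group, whose nitrogen N7 bears H7. The next ring carbon carries a methylene link to the nitrogen of a pyridone ring, which has a trifluoromethyl group and the carbonyl oxygen O5. What happens here is the closure of a five-membered ring by a neighbouring heteroatom on a gold-bound alkyne. In the drawing C1-N7 forms while Au3-C1 breaks. The complex bears one positive charge in all, and the counterion was left out. In the end form, a new ring runs through N7, C1, C6 and the benzene carbons bearing N7 and C6, with Au3 on C6 and H7 on N7. The drawing leaves questions open. How far apart are C1 and N7 at the saddle? How does Au3 pass from the side-on hold to C6 alone? Does H7 keep its contact with O5 across the step? The alkyne unit and the metal come first. Before the step C6-C1 is 1.23 Å, at the transition state 1.25 Å, after the step 1.34 Å. Au3-C1 runs from 2.24 Å through 2.63 Å at the saddle to 3.05 Å. At the saddle point Au3-C6 reads 2.09 Å; it is 2.22 Å before the step and 2.05 Å after the step. The angle Au3-C6-C1 reads 101° in the transition state, against 75° before the step and 127° after the step. The axis through the metal and the carbene follows. The angle C4-Au3-C6 is 175° at the saddle and 180° after the step. Before the step Au3-C4 is 2.04 Å, at the transition state 2.05 Å, after the step 2.06 Å. The forming ring and the pyridone oxygen complete the picture. At the transition state C1-N7 is 2.36 Å, after the step 1.50 Å. At the saddle point the contact H7···O5 comes to 1.9 Å; it is 1.8 Å before the step and 1.6 Å after the step. The energies remain. OrbMol v2 aims to copy ωB97M-V/def2-TZVPD; a small network taught at that level on like steps corrected its electronic energies. Zero-point energy is left out of the electronic energies. Gas-phase electronic energy is meant, measured from the first minimum. The path from the start to the saddle point crosses an 11.7 kcal/mol barrier. The barrier belongs to one starting conformer. Counted from the start, the final form is 16.8 kcal/mol lower. The earlier and later steps of the cycle were not calculated.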